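Start with the bonds that have to be made and broken, called by their atom labels, in this reaction: `C[BH-:3](C)[O+:4]=[CH:8]Cc1cccc(Cl)c1>>C[B:3](C)[O:4][CH2:8]Cc1cccc(Cl)c1`. The step drawn here, read from left to right, is a hydride shift from boron to carbon in the Lewis adduct of a borane and a carbonyl compound.

H3-C8 forms and B3-H3 breaks. H3 starts on boron and ends on carbon, and the two atoms it joins are linked through O4 in the chain B3, O4, C8. C8-O4 drops to a single bond in the same step. B3-O4 is drawn as a single bond on both sides of the arrow.

The starting material is one molecule with two formal charges on neighbouring atoms: B3 carries the minus and O4 carries the plus. B3 has four bonds, to two methyl groups, to H3 and to O4. O4 has its single bond to B3 and its double bond to C8. C8 carries one hydrogen of its own and a methylene group, so the carbonyl partner is an aldehyde. The methylene group leads to a benzene ring, and the ring carries a chlorine meta to that methylene. The methyl groups, the methylene group and the ring appear among none of the bonds that change.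

The product carries no formal charges on B3 and O4. C8 now bears two hydrogens, the former H3 and its own, along with O4 and the methylene group. B3 now bears three groups, the two methyls and O4, and O4 is joined to B3 and C8 by single bonds.

On geometries from B3LYP-D3(BJ)/def2-SVP throughout: electronic energies in the gas phase, with barriers from the reactant at its lowest located minimum. This step's barrier is 10.4 kcal/mol at M06-2X/def2-TZVP and 10.1 kcal/mol at ωB97M-V/def2-TZVP: it moves by -0.3 kcal/mol. For that change the class's median is 0.0 kcal/mol over 151 steps computed alike; eight of ten lie between -0.3 kcal/mol and +0.3 kcal/mol; this step lies at the lower edge of that span. Between M06-2X/def2-TZVP and ωB97M-V/def2-TZVP the class's median move is small, 0.0 kcal/mol: on a next step of this class computed alike it is the allowance that counts: 0.3 kcal/mol around the barrier at M06-2X/def2-TZVP with the median added, as in eight of ten or more of these steps. This step's own sum, 10.4 kcal/mol, misses its barrier at ωB97M-V/def2-TZVP by 0.3 kcal/mol: within the allowance; taken as it is, the barrier at M06-2X/def2-TZVP misses that at ωB97M-V/def2-TZVP by 0.3 kcal/mol; this step is one of the 151 steps counted.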